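`C/[C:9](=[CH:5]/[C:6](C(F)(F)F)=[O:2])[O:8][C:3](=O)c1c(F)c(F)c(F)c(F)c1F>>C[C:9](/[CH:5]=[C:6](/C(F)(F)F)[O:2][C:3](=O)c1c(F)c(F)c(F)c(F)c1F)=[O:8]`

`CC(C)(C)[C:3](=O)[O:8]/[C:9](C)=[CH:5]\[C:6](C(F)(F)F)=[O:2]>>CC(C)(C)[C:3](=O)[O:2]/[C:6](C(F)(F)F)=[CH:5]\[C:9](C)=[O:8]`

As drawn, from left to right, either reaction is a 1,5-shift of an acyl group between the two oxygens of an enol ester of a 1,3-dicarbonyl compound.

One group is swapped between these two substrates: the pentafluorophenyl member has a pentafluorophenyl ring on C3, and the tert-butyl member has a tert-butyl group on that carbon. The rest of the two drawings is the same. C3 is the acyl carbon, and it also carries a carbonyl oxygen that stays double-bonded to it as drawn.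

Each reactant is an enol ester built on a chain of five atoms: O8, C9, C5, C6 and O2. O8 holds the acyl group and is joined to C9. C9 carries a methyl group and is double-bonded to C5, which carries one hydrogen. C5 is joined to C6, a ketone carbon with a trifluoromethyl group, and O2 is the oxygen of that ketone.

In both members the O2-C3 bond forms and the O8-C3 bond breaks. The changed group therefore sits directly on the atom where one bond is made and another is lost. Along the chain, C9-O8 rises to a double bond, C5-C9 drops to a single bond, C6-C5 rises to a double bond, and O2-C6 drops to a single bond.

Each product is again an enol ester, this time with C6 as the enol carbon bearing the trifluoromethyl group. C9 has become the carbon of a methyl ketone, with O8 as its oxygen.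

No lower barrier is named where the two lie within 1.0 kcal/mol; electronic energy and the gas phase apply to every barrier here; the two barriers have the same kind of zero: the reactant at its lowest located minimum; one set of geometries, from B3LYP-D3(BJ)/def2-SVP, serves both levels.

At B3LYP-D3(BJ)/def2-SVP one finds a barrier of 14.0 kcal/mol for the pentafluorophenyl member and of 12.2 kcal/mol for the tert-butyl member; the tert-butyl member's is the lower by 1.8 kcal/mol.

At ωB97M-V/def2-TZVP the barrier is 16.3 kcal/mol for the pentafluorophenyl member and 14.6 kcal/mol for the tert-butyl member: the tert-butyl member has the lower barrier, by 1.7 kcal/mol.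

The change from B3LYP-D3(BJ)/def2-SVP to ωB97M-V/def2-TZVP moves the pentafluorophenyl member's barrier by +2.3 kcal/mol and the tert-butyl member's by +2.4 kcal/mol; the gap between the two, counted as the tert-butyl member's barrier less the pentafluorophenyl member's, changes from -1.8 kcal/mol to -1.7 kcal/mol, by 0.1 kcal/mol.

For the 311 pairs counted in this class, which 235 reactions make up, barriers move by 1.9 kcal/mol in the median, gaps by 0.4 kcal/mol, each taken without its sign; in eight of ten pairs the gap moves by 0.8 kcal/mol at most; among the 175 pairs with a called gap at B3LYP-D3(BJ)/def2-SVP the order is the same at ωB97M-V/def2-TZVP for 146, the other way round for none and too close to call for 29; this pair is one of those counted.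

As for a further pair of this class, the gap at ωB97M-V/def2-TZVP is estimated as the gap at B3LYP-D3(BJ)/def2-SVP, plus or minus 0.8 kcal/mol in eight cases of ten; against a gap's 0.4 kcal/mol, a barrier's own median move is 1.9 kcal/mol: twice as much or more; none of these numbers says how accurate either level is.

This pair's gap moves by 0.1 kcal/mol, within the allowance of 0.8 kcal/mol; the pair's order holds: the tert-butyl member has the lower barrier at B3LYP-D3(BJ)/def2-SVP and at ωB97M-V/def2-TZVP.

How often such an estimate holds was counted on some computed cases of the class; for further cases it may hold less often.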